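A: On seeing `C/[CH:6]=[C:1](N)\[C:4](C)=[CH:5]/N` go to `C[C@@H:6]1[C@:4]2(C)[C@@H:5](N)[C@:1]12N`, the forecaster thought of a diene that would have to shut itself into two fused three-membered rings. C1-C5 forms and C4-C6 forms, and the existing link between C1 and C4 becomes the edge that both small rings share.

B: And C1-C6 and C4-C5?

A: C1-C6 drops to a single bond. C4-C5 drops to a single bond as well.

B: What did the forecaster make of the cost?

A: The forecaster reasoned that building both small rings at once should cost a great deal of energy. It thought that a symmetric closure would be orbitally disfavoured, so one closure should run on while the other waits.

B: Did the substituents count for anything in its view?

A: The forecaster argued that the amino groups on C1 and C5 would stabilise the double bonds of the starting diene, and that this would make them costlier to break. It thought that the same groups could soften the climb near the top by spreading out radical character. The methyl groups on C4 and C6 were expected to do almost nothing.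

B: So where would the top of the path lie?

A: The forecaster concluded that the product would sit high above the diene, so the saddle point should look like the product. It expected C1-C5 to be close to made there and C4-C6 to be still open by a wider gap. The barrier was expected to stand above that of any ordinary pericyclic step.

B: Then take the geometry. What does the optimised saddle point look like?

A: The reacting atoms form a ring of four atoms there, and the vibrational analysis has a single imaginary frequency of 347i cm-1. The computed structure has a C1-C5 distance of 1.61 Å at the transition state.

B: Against the forecast?

A: The forecast of 1.95 Å for C1-C5 is 0.34 Å longer than the calculated value.

B: And the other closure?

A: The same structure shows a C4-C6 distance of 2.18 Å. On that distance, the forecast of 2.35 Å for C4-C6 is 0.17 Å longer than the calculated value.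

B: Where do these two end up?

A: The bicyclic minimum has a C1-C5 distance of 1.51 Å at the product end of the path and a C4-C6 distance of 1.50 Å.

B: Which of the two does the imaginary mode move?

A: Of the stretching of the two forming bonds in the imaginary mode, C4-C6 makes up 85%.

B: Distances are one measure. How far have the bonds come electronically?

A: A convention to begin with: by bond order is meant the Wiberg bond order in the IAO basis, by charge the IAO charge, at B3LYP-D3(BJ)/def2-SVP. By that measure C1-C5 stands at 82% of its change in bond order at the transition state, and C4-C6 stands at 57% of its change in bond order.

B: And the two old double bonds?

A: The saddle point has C1-C6 with a bond order of 1.19 and C4-C5 with a bond order of 1.08.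

B: Is there a plateau or a second stage on the way?

A: The path runs in one stage, and along the path C1-C5 changes before C4-C6.

B: What is the average over both new bonds?

A: The two forming bonds have made 70% of their change in bond order on average at the transition state. As to the position on the path, the blind forecast that the transition state would be late holds: the saddle point is late.

B: Now the energies. How are they counted?

A: Throughout, energies are given in electronic energy at ωB97M-V/def2-TZVP//B3LYP-D3(BJ)/def2-SVP in the gas phase, unless something else is named, and a barrier is counted from the minimum at the reactant end of the path. The two ends of the path are separated by a reaction energy in electronic energy between the minima at the two ends of the path at ωB97M-V/def2-TZVP//B3LYP-D3(BJ)/def2-SVP in the gas phase that comes to 28.4 kcal/mol.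

B: And the climb itself?

A: The calculation finds a 77.1 kcal/mol barrier in electronic energy above the minimum at the reactant end of the path at ωB97M-V/def2-TZVP//B3LYP-D3(BJ)/def2-SVP in the gas phase.

B: How does that sit with what was said from the structures alone?

A: For the height, the blind forecast of 62.0 kcal/mol for the barrier in electronic energy above the minimum at the reactant end of the path at ωB97M-V/def2-TZVP//B3LYP-D3(BJ)/def2-SVP in the gas phase lies 15.1 kcal/mol under the calculated value.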